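Which bonds change in the step `[CH:6]#[N+:4][S-:3].CO/[CH:2]=[CH:9]/C=O>>CO[C@H:2]1[S:3][N:4]=[CH:6][C@@H:9]1C=O`, and how high is its barrier? The step drawn here, read from left to right, is a 1,3-dipolar cycloaddition of a nitrile sulfide to an alkene. In the nitrile sulfide `[CH:6]#[N+:4][S-:3]`, C6 carries one hydrogen and is bonded to N4, which bears the formal positive charge, while S3, at the other end of the chain, bears the formal negative charge. In the alkene `CO/[CH:2]=[CH:9]/C=O`, C2 carries a methoxy group and C9 an aldehyde group, and each of the two carbons also carries one hydrogen. The bond S3-C2 forms at the carbon with the methoxy group, and C6-C9 forms at the carbon with the aldehyde group. C9-C2 drops to a single bond, and C6-N4, drawn triple in the reactant, is drawn double in the product. The product `CO[C@H:2]1[S:3][N:4]=[CH:6][C@@H:9]1C=O` has no formal charges; it holds a five-membered ring of S3, N4, C6, C9 and C2, with C2 and C9 as stereocentres. One level serves throughout, B3LYP-D3(BJ)/def2-SVP, and the energies are electronic; barriers are heights above the separated molecules; the structures are the gas-phase ones throughout, and a solvent model is laid on them in single-point calculations. The barrier of this step is 4.4 kcal/mol in the gas phase, 5.9 kcal/mol in a conductor-like polarizable continuum model of toluene: the change of medium shifts the barrier by +1.5 kcal/mol. Taking the 570 counted steps of the class together, this change of medium moves the barrier by +1.4 kcal/mol in the median; +0.9 kcal/mol to +2.3 kcal/mol covers eight of ten steps; this step is one of the counted; it lies within that span. When a further step of the class is taken up, the barrier in the gas phase plus 1.4 kcal/mol serves as the estimate of the one in the conductor-like model of toluene, in most cases within 0.9 kcal/mol, the span's greatest distance from the median; the margin speaks of the shift alone and leaves open whether the continuum model is right; more than half of the median shift is margin here (0.9 kcal/mol of 1.4 kcal/mol): the direction carries to a further step, the size much less so. Carried out on this step, the rule gives 4.4 kcal/mol plus 1.4 kcal/mol, that is 5.8 kcal/mol; the calculation in the conductor-like model of toluene gives 5.9 kcal/mol; the gap, 0.1 kcal/mol, lies inside the margin; with nothing added the gap would be 1.5 kcal/mol.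

How often such an estimate holds was counted on some computed cases of the class; for further cases it may hold less often.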